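`[H]/[N:9]=[C:7](/C)[C:5](C)(C)[C:6](N)=O`

Carbon C5 in the reactant `[H]/[N:9]=[C:7](/C)[C:5](C)(C)[C:6](N)=O` carries two methyl groups and two further carbon neighbours, and it has no hydrogen. One neighbour is C7, an imine carbon that bears a methyl group and is double-bonded to N9, and N9 carries one hydrogen. The other neighbour is C6, the carbon of a primary amide, which bears an amino group and a double bond to oxygen. In a second drawing of the same molecule, `[H]/N=[C:7](/C)[C:5](C)(C)[C:6](N)=[O:1]`, that oxygen is labelled O1. So C5 stands between two carbons that each carry a double bond to a heteroatom, and the chain N9, C7, C5, C6, O1 runs through all the reacting atoms.

Which bonds can change? Two channels are told here, and each forms one new bond and breaks one. Channel 1 is `[H]/[N:9]=[C:7](/C)[C:5](C)(C)[C:6](N)=O>>C[C:7]([NH:9][C:6](N)=O)=[C:5](C)C`. N9-C6 forms and C6-C5 breaks; C7-C5 rises to a double bond and N9-C7 drops to a single bond. In its product N9 is bonded to both C7 and C6, and C6 keeps its amino group and its oxygen. Channel 2 is `[H]/N=[C:7](/C)[C:5](C)(C)[C:6](N)=[O:1]>>[H]/N=[C:7](/C)[O:1][C:6](N)=[C:5](C)C`. C7-O1 forms and C5-C7 breaks; C5-C6 rises to a double bond and C6-O1 drops to a single bond. In its product O1 is bonded to both C7 and C6, and C7 keeps its double bond to nitrogen. In both channels the reacting atoms form a ring of four atoms at the transition state: N9, C7, C5 and C6 in channel 1, and O1, C6, C5 and C7 in channel 2.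

Which channel should have the lower barrier, judging from the structures alone? The forecaster reasoned that N9 would be a good nucleophile towards the amide carbon C6. The forecaster thought that C6 would be an excellent migrating group because its carbonyl pi antibond could accept electron density. It reasoned that the new bond in channel 1 would be a strongly stabilised amide bond. The forecaster thought that O1 would be a weaker nucleophile than an imine nitrogen, and that the pi antibond of C7 would be higher in energy than that of a carbonyl. It judged that a carbon bearing an imine would migrate less readily than an acyl group, and that the exchange of bonds in channel 2 would be less favourable than the one in channel 1. The forecaster expected that channel 1 would have the lower barrier, and that the gap between the two would be clear.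

How high are the barriers in the calculation? Barriers are counted from the reactant as the data set optimised it on its own; unless something else is named they are given in electronic energy, in the gas phase, at B3LYP-D3/TZVP. The energies are the RGD1 data set's own, at B3LYP-D3/TZVP; the set assigned each saddle point to its reaction with a trained classifier and reports no path followed from any of them at a DFT level; bond orders and charges are ours, at B3LYP-D3(BJ)/def2-SVP on the data set's geometries. The blind forecast that channel 1 would have the lower barrier does not hold: the barrier in electronic energy at B3LYP-D3/TZVP in the gas phase (above the reactant as the data set optimised it on its own) on channel 2, 64.7 kcal/mol, is lower than that on channel 1, 77.7 kcal/mol. Now the size of the gap. The blind forecast of 8.0 kcal/mol for the gap by which channel 1 would lie below the other, both barriers taken in electronic energy at B3LYP-D3/TZVP in the gas phase (above the reactant as the data set optimised it on its own), came out 21.0 kcal/mol too large. Channel 2 has the lower barrier of the two channels told here, and the barrier in electronic energy at B3LYP-D3/TZVP in the gas phase (above the reactant as the data set optimised it on its own) of channel 2 lies 13.0 kcal/mol below that of channel 1.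

What do the two saddle points look like? Bond orders are Wiberg bond orders in the IAO basis, at B3LYP-D3(BJ)/def2-SVP on the data set's geometries. In the optimised structure of channel 1 the ring of N9, C7, C5 and C6 has N9-C6 at 2.08 Å and C6-C5 at 2.24 Å at the transition state of channel 1. At the transition state of channel 1, N9-C6 is less advanced than C6-C5. The ring of O1, C6, C5 and C7 in channel 2 shows C7-O1 at 1.77 Å and C5-C7 at 2.16 Å at the transition state of channel 2.

How much of the change in bond order do the two saddle points carry? In the calculation, the mean share of their change in bond order that the two forming and breaking bonds have made at the transition state of channel 1, 50%, is smaller than that at the transition state of channel 2, 56%.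

And how does the synchronicity compare? The synchronicity at the transition state of channel 2, 0.86, is larger than that at the transition state of channel 1, 0.52.

Where do the saddle points stand between reactant and product? The transition state is central in both channels.

What remains is the product side. The reaction energy in electronic energy at B3LYP-D3/TZVP in the gas phase (between the molecules of the two sides, each as the data set optimised it on its own) on channel 1, -0.3 kcal/mol, is lower than that on channel 2, 23.3 kcal/mol.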